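`CC(C)/[CH:8]=[CH:7]/[CH:6]=[CH:3]\[CH:4]=[C:1]=O`

The one bond to be made is C1-C8, and the other bonds to be changed are C4-C3, C6-C7, C1-C4, C3-C6 and C7-C8, all read off `CC(C)/[CH:8]=[CH:7]/[CH:6]=[CH:3]\[CH:4]=[C:1]=O>>CC(C)[C@@H:8]1[CH:7]=[CH:6][CH:3]=[CH:4][C:1]1=O`. The step drawn here, read from left to right, is a six-electron ring closure of a dienylketene to a cyclohexa-2,4-dienone.

The starting molecule has an open backbone of six carbons, running C1, C4, C3, C6, C7, C8. At one end stands the ketene: C1 is double-bonded to oxygen and to C4, and carries no hydrogen. At the other end, C8 is double-bonded to C7 and carries one hydrogen and the isopropyl group. C4, C3, C6 and C7 each carry one hydrogen, and the C3-C6 double bond lies in the middle of the backbone. That middle double bond is drawn cis: C4 and C7 stand on the same side of it. The C7-C8 double bond is drawn trans: C6 and the isopropyl group stand on opposite sides of it.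

Joining the two ends of the backbone makes the ring. C1-C8 forms, and a six-membered ring of carbons closes. C1-C4 drops to a single bond, C4-C3 rises to a double bond, C3-C6 drops to a single bond, C6-C7 rises to a double bond, and C7-C8 drops to a single bond. Every hydrogen stays on its carbon. The product is a ring ketone with its carbonyl at C1 and a new ring carbon at C8, which now bears the isopropyl group and one hydrogen and is a stereocentre, drawn with one configuration.

Both barriers are electronic energies in the gas phase, counted from the reactant at its lowest located minimum, on geometries from B3LYP-D3(BJ)/def2-SVP. Between B3LYP-D3(BJ)/def2-SVP and ωB97M-V/def2-TZVP this step's barrier moves by +3.1 kcal/mol: from 10.0 kcal/mol to 13.1 kcal/mol. Over 66 steps of the class, computed alike, that change has a median of +2.7 kcal/mol; its middle eight tenths run from +2.2 kcal/mol to +3.2 kcal/mol: this step lies inside that span. For a next step of this class computed alike: add the class's median to the barrier at B3LYP-D3(BJ)/def2-SVP and allow for 0.5 kcal/mol: in eight of ten or more of these steps the sum lay that near the barrier at ωB97M-V/def2-TZVP. For this step too the sum came within the allowance: 12.7 kcal/mol, 0.4 kcal/mol from its barrier at ωB97M-V/def2-TZVP; with nothing added the two barriers lie 3.1 kcal/mol apart; this step is one of the 66 steps counted.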